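In the step `C[C:7]#[N+:2][N-:3][C:4](c1cc(F)cc(F)c1)=[O:8]>>C[c:7]1[n:2][n:3][c:4](-c2cc(F)cc(F)c2)[o:8]1`, a methyl group sits on C7 and a phenyl ring sits on C4; that ring carries two fluorine atoms, each meta to the ring carbon bonded to C4. As drawn, from left to right, this step is a ring closure of an N-acyl nitrile imine to a 1,3,4-oxadiazole. The reactant has an open chain from C7 to O8. C7 is triply bonded to N2, which bears a formal positive charge; N2 is joined to N3, which bears a formal negative charge; N3 is joined to the carbonyl carbon C4, whose oxygen is O8. The product is a five-membered ring of two carbon atoms, two nitrogen atoms and one oxygen atom, with the methyl group on one ring carbon and the fluorinated phenyl ring on the other. The one new bond on the product side is C7-O8, which closes the ring. No bond between two atoms is gone. C4-O8 drops to a single bond, and N3-C4 rises to a double bond. C7-N2 is drawn triple in the reactant and double in the product. On the product side, N2 and N3 are both formally uncharged. The energies are electronic, in the gas phase; both levels are run on one set of geometries, from B3LYP-D3(BJ)/def2-SVP; each reaction energy is taken between the reactant and the product, each at its lowest located minimum. This step's reaction energy is -31.0 kcal/mol at B3LYP-D3(BJ)/def2-SVP and -39.1 kcal/mol at ωB97M-V/def2-TZVP; that is a shift of -8.1 kcal/mol. In this class, with 134 steps counted, the same change of level shifts the reaction energy by -8.9 kcal/mol in the median, by -9.7 kcal/mol to -8.1 kcal/mol in eight of ten; among those counted, this step lies at the upper end of that span. As to a further step of the class, the estimate of the reaction energy at ωB97M-V/def2-TZVP is the value at B3LYP-D3(BJ)/def2-SVP less 8.9 kcal/mol; the margin is 0.8 kcal/mol, that span's farthest reach from its median; what the margin covers is the shift's spread among the counted steps, not the error of either level. Applied to this step, the rule turns -31.0 kcal/mol into -39.9 kcal/mol (less 8.9 kcal/mol); the calculation at ωB97M-V/def2-TZVP has -39.1 kcal/mol; 0.8 kcal/mol apart, inside the margin.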